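I begin with the drawing and name what sits on the reacting atoms. Here is the ethyl member: `[Cl-:2].C[CH2:8][N+:3](C)(C)C>>C[CH2:8][Cl:2].C[N:3](C)C`. C8 is a methylene carbon. It is bonded to N3, a positively charged nitrogen with three methyl groups, and its carbon neighbour is a methyl group. Here is the 4-cyanobenzyl member: `[Cl-:2].C[N+:3](C)(C)[CH2:8]c1ccc(C#N)cc1>>N#Cc1ccc([CH2:8][Cl:2])cc1.C[N:3](C)C`. C8 is again a methylene carbon on such a nitrogen. Its carbon neighbour is now a ring, with a cyano group para to C8. Chloride, Cl2, is the same in both. I fix the bonds: Cl2-C8 forms and C8-N3 breaks. That gives me the place of the change. The one group that differs stands directly on C8, an atom that gains one bond and loses another.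

I note what a forecaster made of these structures, and I keep it as an expectation. The forecaster reasoned that a benzylic carbon should be a good site for this displacement. It expected the ring to conjugate with C8 at the transition state and to stabilise it. It reasoned that some negative character should build at C8. It thought the cyano group would stabilise that through the ring. The forecaster argued that the ethyl member would have no such delocalisation. The forecaster expected the 4-cyanobenzyl member to have the lower barrier and guessed a value for the gap.

Unless something else is named, an energy here is an electronic energy at ωB97M-V/def2-TZVP on geometries from B3LYP-D3(BJ)/ma-def2-SVP (with p functions on hydrogen) in a conductor-like polarizable continuum model of acetonitrile and a barrier is counted from the separated molecules; the geometries were optimised in that medium too. The blind forecast that the 4-cyanobenzyl member would have the lower barrier holds: the barrier in electronic energy above the separated molecules at ωB97M-V/def2-TZVP//B3LYP-D3(BJ)/ma-def2-SVP (with p functions on hydrogen) in a conductor-like polarizable continuum model of acetonitrile for the 4-cyanobenzyl member, 28.6 kcal/mol, is lower than that for the ethyl member, 34.1 kcal/mol. On the size of the gap, the blind forecast of 5.0 kcal/mol for the gap by which the 4-cyanobenzyl member would lie below the other, both barriers taken in electronic energy above the separated molecules at ωB97M-V/def2-TZVP//B3LYP-D3(BJ)/ma-def2-SVP (with p functions on hydrogen) in a conductor-like polarizable continuum model of acetonitrile, came out 0.5 kcal/mol too small, which counts as a hit. From one member to the other, then, the barrier in electronic energy above the separated molecules at ωB97M-V/def2-TZVP//B3LYP-D3(BJ)/ma-def2-SVP (with p functions on hydrogen) in a conductor-like polarizable continuum model of acetonitrile of the 4-cyanobenzyl member lies 5.5 kcal/mol below that of the ethyl member.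

Now I go to the transition states. The ring stands on C8, and the leaving nitrogen stands on C8 too. The bond I ask about next is C8-N3. C8-N3 at the transition state of the ethyl member, 2.33 Å, is shorter than that bond at the transition state of the 4-cyanobenzyl member, 2.37 Å. Then I want both reacting bonds in view, one member at a time. The ethyl member shows 2.30 Å for Cl2-C8 and 2.33 Å for C8-N3 at the transition state of the ethyl member. The 4-cyanobenzyl member shows 2.27 Å for Cl2-C8 and 2.37 Å for C8-N3 at the transition state of the 4-cyanobenzyl member.

How far has each bond come? I need a convention for that: the bond orders are of Wiberg's kind, in the IAO basis, at B3LYP-D3(BJ)/ma-def2-SVP (with p functions on hydrogen). The two members are about the same in the Cl2-C8 distance, the share of its change in bond order that Cl2-C8 has made and the share of its change in bond order that C8-N3 has made, all at the transition state. Where does each step stand on its path? The transition state is late in both members. And where does each step end? The reaction energy in electronic energy between the separate, relaxed molecules of the two sides at ωB97M-V/def2-TZVP//B3LYP-D3(BJ)/ma-def2-SVP (with p functions on hydrogen) in a conductor-like polarizable continuum model of acetonitrile for the ethyl member, 19.6 kcal/mol, and that for the 4-cyanobenzyl member, 18.8 kcal/mol, are about the same. I close on the two barriers once again: the barrier in electronic energy above the separated molecules at B3LYP-D3(BJ)/ma-def2-SVP (with p functions on hydrogen) in a conductor-like polarizable continuum model of acetonitrile for the ethyl member, 34.6 kcal/mol, is higher than that for the 4-cyanobenzyl member, 27.6 kcal/mol.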